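As drawn in `[CH:6]#[N+:4][O-:5].CC(=O)[C:2]1=[CH:1]C(=O)C=CC1=O>>CC(=O)[C@@:2]12C(=O)C=CC(=O)[C@@H:1]1[CH:6]=[N:4][O:5]2`, C2 bears an acetyl group and a ring carbonyl group, whereas C1 bears one hydrogen and the other ring carbonyl group. Partner A is `[CH:6]#[N+:4][O-:5]`, which bears N4, O5 and C6, and partner B is `CC(=O)[C:2]1=[CH:1]C(=O)C=CC1=O`, which bears C1 and C2. On partner A, C6 carries one hydrogen, and N4 stands between C6 and O5.

As drawn, from left to right, this step is a 1,3-dipolar cycloaddition of a nitrile oxide to an alkene.

Two bonds form, C6-C1 and O5-C2, while C1-C2 drops to a single bond and C6-N4 drops from a triple to a double bond. At the transition state the reacting atoms form a ring of five atoms. The arrangement is s-cis: the non-reacting carbonyl group on C2 has its oxygen on the same side of its bond to C2 as the double bond C1-C2.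

The forecaster judged partner B to be strongly electron-poor, with its double bond flanked by two ring carbonyl groups and an acetyl group on C2. The forecaster reasoned that this pairing would be electronically favourable, and that a fully substituted C2 would add some cost. The forecaster mistook C6 for the more nucleophilic end of partner A, which in a nitrile oxide is the oxygen, and so judged C6 the better match for C1, the open carbon of the alkene. O5 would have to reach C2 beside the acetyl group and a ring carbonyl group. The forecaster reasoned that a carbon-oxygen bond would be weaker and longer-range than a carbon-carbon bond, which is mistaken as a general rule, since a carbon-oxygen single bond is usually shorter and about as strong. The forecaster concluded that C6-C1 would be further along than O5-C2 at the transition state. It guessed a distance for each of these two bonds there, and a barrier above the complex of the two partners.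

The optimised saddle point has C6-C1 at 2.09 Å and O5-C2 at 2.42 Å at the transition state. For the carbon-carbon distance, the forecast of 2.15 Å for C6-C1 is 0.06 Å longer than the calculated value and counts as a hit. The forecast of 2.45 Å for O5-C2 is 0.03 Å longer than the calculated value and counts as a hit. The path closes with C6-C1 measuring 1.51 Å at the product end of the path and O5-C2 measuring 1.45 Å.

How far has each forming bond come? By bond order is meant the Wiberg bond order in the IAO basis, by charge the IAO charge, at B3LYP-D3(BJ)/def2-SVP. C6-C1 stands at 35% of its change in bond order at the transition state, and O5-C2 stands at 18% of its change in bond order. The bond order of C6-C1 at the transition state, 0.35, is larger than that of O5-C2, 0.17. The blind forecast that C6-C1 would be further along than O5-C2 at the transition state holds: at the transition state, C6-C1 is further along than O5-C2. Along the path O5-C2 lags behind C6-C1, and the structure has a synchronicity of 0.68 at the transition state. The drawn framework at this point carries a bond order of 1.47 for C1-C2 at the transition state and a bond order of 1.46 for N4-O5.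

Where on the path does this structure lie? Along the path the bonds change in one stage, and the saddle point is early.

The energies come next. For these, unless something else is named, barriers are counted from the complex of the two partners and given in electronic energy, in the gas phase, at ωB97M-V/def2-TZVP//B3LYP-D3(BJ)/def2-SVP. What does it cost to bend each partner into shape? The electronic distortion energy of partner B at B3LYP-D3(BJ)/def2-SVP in the gas phase, 4.4 kcal/mol, is smaller than that of partner A, 16.0 kcal/mol. Against that cost stands an electronic interaction energy of -18.3 kcal/mol between the two distorted partners at the transition state at B3LYP-D3(BJ)/def2-SVP in the gas phase.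

How high is the step itself? The calculation arrives at a barrier that comes to 13.6 kcal/mol in electronic energy above the complex of the two partners at ωB97M-V/def2-TZVP//B3LYP-D3(BJ)/def2-SVP in the gas phase. The blind forecast of 10.5 kcal/mol for the barrier in electronic energy above the complex of the two partners at ωB97M-V/def2-TZVP//B3LYP-D3(BJ)/def2-SVP in the gas phase lies 3.1 kcal/mol under the calculated value. The step ends with a reaction energy that comes to -37.4 kcal/mol in electronic energy between the minima at the two ends of the path at ωB97M-V/def2-TZVP//B3LYP-D3(BJ)/def2-SVP in the gas phase.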